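I start at the reactant end, with every bond as drawn. The step is `c1coc([C@H:6]2[C@H:2]3[CH:7]=[CH:1][C@H:9]([CH:4]=[CH:11]3)[CH2:8]2)n1>>[cH:1]1[cH:7][cH:2][cH:11][cH:4][cH:9]1.c1coc([CH:6]=[CH2:8])n1`. The step drawn here, read from left to right, is a retro-Diels-Alder loss of an alkene from a bicyclooctadiene to an arene.

I read the left side. C2 and C9 are the two bridgeheads, each with one hydrogen. Three bridges run between them. One bridge is C7 and C1, joined by a double bond. Another is C11 and C4, also joined by a double bond. The third is C6 and C8, joined by a single bond. Any two of the bridges make up a six-membered ring. The substituent is a five-membered ring with one oxygen and one nitrogen. It stands on C6, which keeps one hydrogen. C8 is a methylene.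

Now the right side. C1, C7, C2, C11, C4 and C9 make up a benzene ring. C6 and C8 leave as the vinyl group on the five-membered ring. So two bonds must break: C2-C6 and C9-C8. No new bond forms between separate atoms. C8-C6 rises to a double bond. The double bonds C7-C1 and C4-C11 end up inside the benzene ring.

That settles what I have to watch: C2-C6 and C9-C8. By bond order is meant the Wiberg bond order in the IAO basis. The level is B3LYP-D3(BJ)/def2-SVP in the gas phase and the energies are given in electronic energy, unless something else is named; a barrier is counted from the minimum at the reactant end of the path.

I take C2-C6 and C9-C8 on the climb. 25% into the stretch of the path in which the bonds change, the electronic energy at B3LYP-D3(BJ)/def2-SVP in the gas phase stands at 16.9 kcal/mol above the minimum at the reactant end of the path; C2-C6 is 2.07 Å long (bond order 0.61), C9-C8 is 1.71 Å long (0.83).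

Where does the transition state lie? The transition state lies at 46% of the stretch of the path in which the bonds change.

What do C2-C6 and C9-C8 look like at that point? 46% into the stretch of the path in which the bonds change, the electronic energy at B3LYP-D3(BJ)/def2-SVP in the gas phase stands at 22.4 kcal/mol above the minimum at the reactant end of the path; C2-C6 is 2.27 Å long (bond order 0.37), C9-C8 is 1.93 Å long (0.58).

How high is the climb? The calculation gives a barrier in electronic energy above the minimum at the reactant end of the path at B3LYP-D3(BJ)/def2-SVP in the gas phase that comes to 22.4 kcal/mol. Beside it stands a barrier in electronic energy above the minimum at the reactant end of the path at ωB97M-V/def2-TZVP//B3LYP-D3(BJ)/def2-SVP in the gas phase that comes to 30.8 kcal/mol.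

Do the two bonds change together or one after the other? At the transition state, C2-C6 is further along than C9-C8. I note each bond's own midpoint. C2-C6 reaches half of its change at 38% of the stretch of the path in which the bonds change, and C9-C8 reaches half of its change at 52% of that stretch.

How far have the bond changes come at the transition state? Judged by how far the bond changes have come, the transition state is central.

In how many stages does the path run? The path runs in one stage.

I go back to C2-C6 and C9-C8 once more. 97% into the stretch of the path in which the bonds change, the electronic energy at B3LYP-D3(BJ)/def2-SVP in the gas phase stands at 0.0 kcal/mol above the minimum at the reactant end of the path; C2-C6 is 2.70 Å long (bond order 0.04), C9-C8 is 2.51 Å long (0.07).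

The point at 97% of that stretch is not the path's end: its energy stands 14.5 kcal/mol above the minimum at the product end of the path. For the whole step I have a -14.5 kcal/mol reaction energy in electronic energy between the minima at the two ends of the path at B3LYP-D3(BJ)/def2-SVP in the gas phase. With the geometries unchanged, a better level, ωB97M-V/def2-TZVP, gives this step a reaction energy of -7.5 kcal/mol.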